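The question is what each side of this step is and which bonds are made and broken, between which atoms. In `C[S@:6]([CH2:9][CH:4]=[CH2:8])=[N:3]C(=O)c1ccccc1>>C[S:6][N:3](C(=O)c1ccccc1)[CH2:8][CH:4]=[CH2:9]`, S6 carries a methyl group and, through C9, an allyl chain, and it is doubly bonded to N3, which carries a benzoyl group. As drawn, from left to right, this step is a [2,3] rearrangement of an allyl sulfilimine to an N-allyl sulfenamide. On the left stands one molecule, a sulfilimine drawn with no formal charge on any atom and with its configuration marked at S6. On the right stands one molecule as well, a sulfenamide in which N3 bears the benzoyl group, a methylthio group and the allyl chain. The new bond is C8-N3, and it joins nitrogen to the terminal alkene carbon of the left-hand chain. C9-S6 is lost, and with it the link from sulfur to the methylene carbon of that chain. Inside the chain, C8-C4 drops to a single bond and C4-C9 rises to a double bond. The chain is therefore attached through opposite ends on the two sides: through C9 on the left and through C8 on the right. The sulfur-nitrogen link is drawn double on the left and single on the right, where S6 bears no configuration mark.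
In this class one molecule becomes another; the two reaction energies told here are taken between the reactant and the product, each at its lowest located minimum, as the product side's energy less the reactant side's; everything here is at B3LYP-D3(BJ)/def2-SVP in the gas phase, the geometries and harmonic frequencies too. The electronic reaction energy of this step, -21.8 kcal/mol, becomes -21.2 kcal/mol with zero-point energy: the correction amounts to +0.6 kcal/mol. Every vibration keeps some energy even at absolute zero, its zero-point energy, and the correction is the change of that energy; no molecule is gained or lost here, so the correction reflects stiffer or softer vibrations, not more or fewer of them. Taking every class together, over 17,607 computed steps in which one molecule becomes another, none larger than 26 non-hydrogen atoms, the corrections have their median at 0.0 kcal/mol; -0.9 kcal/mol to +1.9 kcal/mol holds four in five; a step of an unknown class can go by the rule by the count of molecules: its electronic reaction energy alone, with a margin of 1.9 kcal/mol. Narrowed to this class (70 counted steps) the median correction is +1.1 kcal/mol and four in five fall between +0.6 kcal/mol and +1.3 kcal/mol; this step's own correction lies at the lower end of that range. The reaction energy with zero-point energy of a further step of this class is estimated as its electronic reaction energy plus 1.1 kcal/mol, the margin being 0.5 kcal/mol, that range's farthest reach from its median, which covers at least four in five of the counted steps; a margin here is on the correction alone, not on the reaction energy's own accuracy. Here the rule by the count of molecules leaves -21.8 kcal/mol as it stands, and the calculation gives -21.2 kcal/mol: a gap of 0.6 kcal/mol, inside that rule's margin of 1.9 kcal/mol. Worked with the class's median, -21.8 kcal/mol plus 1.1 kcal/mol comes to -20.7 kcal/mol, which lies 0.5 kcal/mol from the computed -21.2 kcal/mol, inside the class's margin of 0.5 kcal/mol; here the class's rule comes nearer. A basis as small as def2-SVP describes oxidised sulfur poorly. B3LYP-D3(BJ)/def2-SVP puts this step's electronic reaction energy too low: on the same geometries ωB97M-V/def2-TZVP gives -15.3 kcal/mol.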